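What does the drawing settle before any calculation? Here is the methylthio member: `C[N+:4](=[CH2:6])[CH2-:5].CS[C:1]#[C:7]C>>CS[C:1]1=[C:7](C)[CH2:6][N:4](C)[CH2:5]1`. The partner `[CH2:6]=[N+:4]([CH2-:5])C` offers two carbon ends on N4, C5 and C6, and the alkyne `C[C:7]#[C:1]SC` offers C1 and C7. C5-C1 and C6-C7 form, and a ring of five atoms closes in `CSC1=C(C)CN(C)C1`.

The second member is the alkyne `C[C:7]#[C:1]COC` with the same partner. What differs sits on C1, one of the atoms where a new bond forms: a methylthio group in one member, a methoxymethyl group in the other. In the methylthio member sulfur is bonded straight to C1. In the methoxymethyl member a methylene carbon stands between C1 and the oxygen. C7 carries a methyl group in both.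

What might such a change do? The forecaster reasoned that the saturated carbon would shield the triple bond from the oxygen lone pairs. It thought the methoxymethyl alkyne would act as an ordinary dialkyl alkyne with a weak inductive pull. The forecaster reasoned that sulfur on C1 would polarize the triple bond and would take up electron density as the new bonds develop. It also thought sulfur should soften the alkyne toward bending. The forecaster expected the methylthio alkyne to have the lower barrier and guessed a size for the gap.

The setting, unless another is named: electronic energy, ωB97M-V/def2-TZVP//B3LYP-D3(BJ)/def2-SVP, the gas phase, with a barrier measured from the separated molecules. The blind forecast that the methylthio member would have the lower barrier holds: the barrier in electronic energy above the separated molecules at ωB97M-V/def2-TZVP//B3LYP-D3(BJ)/def2-SVP in the gas phase for the methoxymethyl member, 0.1 kcal/mol, is higher than that for the methylthio member, -1.5 kcal/mol. On the size of the gap, the blind forecast of 2.0 kcal/mol for the gap by which the methylthio member would lie below the other, both barriers taken in electronic energy above the separated molecules at ωB97M-V/def2-TZVP//B3LYP-D3(BJ)/def2-SVP in the gas phase, came out 0.4 kcal/mol too large, which counts as a hit.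

How wide is the gap itself? The barrier in electronic energy above the separated molecules at ωB97M-V/def2-TZVP//B3LYP-D3(BJ)/def2-SVP in the gas phase of the methylthio member lies 1.6 kcal/mol below that of the methoxymethyl member.

What do the two transition states look like? The bond to ask about is C5-C1, which ends on the carbon bearing the changed group. C5-C1 at the transition state of the methylthio member, 2.60 Å, is longer than that bond at the transition state of the methoxymethyl member, 2.54 Å. Within each member, the two new bonds can then be set side by side. C6-C7 at the transition state of the methylthio member, 2.50 Å, is shorter than C5-C1, 2.60 Å, while C6-C7 at the transition state of the methoxymethyl member, 2.52 Å, and C5-C1, 2.54 Å, are about the same.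

Lengths call for a check against the bonding itself: by bond order is meant the Wiberg bond order in the IAO basis, at B3LYP-D3(BJ)/def2-SVP. How far has each bond come? The two members are about the same in the C6-C7 distance, the share of its change in bond order that C6-C7 has made and the share of its change in bond order that C5-C1 has made, all at the transition state. At the transition state of the methylthio member, C6-C7 and C5-C1 are about equally far along, and C6-C7 and C5-C1 are about equally far along at the transition state of the methoxymethyl member. Where on the path do these saddle points sit? The transition state is early in both members.

Where does the step end? The reaction energy in electronic energy between the separate, relaxed molecules of the two sides at ωB97M-V/def2-TZVP//B3LYP-D3(BJ)/def2-SVP in the gas phase for the methoxymethyl member, -87.0 kcal/mol, and that for the methylthio member, -87.1 kcal/mol, are about the same.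

What does the method used for the geometries give for the two barriers? The barrier in electronic energy above the separated molecules at B3LYP-D3(BJ)/def2-SVP in the gas phase for the methoxymethyl member, -2.4 kcal/mol, is higher than that for the methylthio member, -4.2 kcal/mol.

Does the C5-C1 distance at the transition state go along with the barrier in this pair?

In this pair the lower barrier in electronic energy above the separated molecules at ωB97M-V/def2-TZVP//B3LYP-D3(BJ)/def2-SVP in the gas phase goes with the longer C5-C1 distance at the transition state.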